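What do the structures commit us to, before any energy is mentioned? The step as drawn is `C=[C-:5][N@+:3](C)(NC)[C:6](=C)C>>C=[C:5]([C:6](=C)C)[N:3](C)NC`. On the left, N3 bears a formal plus charge and four groups: a methyl group, a methylamino group, C5 and C6. Next to it, C5 bears the formal minus charge and a double bond to a methylene end. C6 carries a methylene end of its own and a methyl group. On the right, N3 is neutral and still holds its methyl group, its methylamino group and C5, while C6 now stands on C5. So C5-C6 forms and N3-C6 breaks in the same step, and the two double bonds end up on neighbouring carbons.

That much is bookkeeping. What has to be known next is where the structures of the path come from. The saddle point and the minima on both sides were optimised at B3LYP-D3(BJ)/def2-SVP, and each further level here is a single point on those structures. The level is B3LYP-D3(BJ)/def2-SVP in the gas phase and the energies are given in electronic energy, unless something else is named; a barrier is counted from the minimum at the reactant end of the path.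

How high is the barrier to this shift on its home ground? The optimisation's own level gives a barrier of 22.2 kcal/mol in electronic energy above the minimum at the reactant end of the path at B3LYP-D3(BJ)/def2-SVP in the gas phase. And what separates the two ends of the path? Here the calculation has a reaction energy in electronic energy between the minima at the two ends of the path at B3LYP-D3(BJ)/def2-SVP in the gas phase that comes to -69.4 kcal/mol.

Do those two values survive a change of level? The basis set can stay for the moment, with the next single point on the same structures. Its result for the saddle point is a barrier of 21.1 kcal/mol in electronic energy above the minimum at the reactant end of the path at B3LYP/def2-SVP//B3LYP-D3(BJ)/def2-SVP in the gas phase. By how much does that differ from the home value, and in which direction? Set against B3LYP-D3(BJ)/def2-SVP, B3LYP/def2-SVP//B3LYP-D3(BJ)/def2-SVP lowers the barrier, counted from the minimum at the reactant end of the path, by 1.1 kcal/mol, both in electronic energy in the gas phase. The two ends of the path need the same check, and they stand at a reaction energy in electronic energy between the minima at the two ends of the path at B3LYP/def2-SVP//B3LYP-D3(BJ)/def2-SVP in the gas phase that comes to -71.3 kcal/mol.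

A sceptic now asks what happens when both parts of the level's name are replaced. The computed height of the saddle point is then a barrier of 27.1 kcal/mol in electronic energy above the minimum at the reactant end of the path at ωB97M-V/def2-TZVP//B3LYP-D3(BJ)/def2-SVP in the gas phase. What is the shift this time? Set against B3LYP-D3(BJ)/def2-SVP, ωB97M-V/def2-TZVP//B3LYP-D3(BJ)/def2-SVP raises the barrier, counted from the minimum at the reactant end of the path, by 4.9 kcal/mol, both in electronic energy in the gas phase. One last quantity remains to be checked, and the calculation closes the account with a reaction energy in electronic energy between the minima at the two ends of the path at ωB97M-V/def2-TZVP//B3LYP-D3(BJ)/def2-SVP in the gas phase that comes to -63.6 kcal/mol.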